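`CCOC(=O)c1cc[c:3]([N:8]=[N+:7]=[N-:2])[n:4]c1`

Read the drawing with me: on the left an azide group stands on C3 of a pyridine ring, the ring nitrogen N4 is the direct neighbour of C3, and an ethyl ester group sits on the ring carbon across from C3: `CCOC(=O)c1cc[c:3]([N:8]=[N+:7]=[N-:2])[n:4]c1>>CCOC(=O)c1cc[c:3]2[n:8][n:7][n:2][n:4]2c1`.

As drawn, from left to right, this step is an azide-tetrazole ring closure.

What do you have on the left? A six-membered ring of five carbons and N4, with a chain of three nitrogens on C3: N8 is bonded to C3, N7 stands in the middle, and N2 is the open end of the chain. N7 carries a formal plus charge and N2 a formal minus charge. And on the right? A bicyclic molecule with no formal charges, in which the six-membered ring shares the edge between C3 and N4 with a five-membered ring of C3, N8, N7, N2 and N4: one carbon and four nitrogens. Which bond is new? N4-N2 forms, and it closes the five-membered ring. Which bond is gone? The drawing shows none that breaks. C3-N8, single on the left, gains double-bond character on the right. What sits at the reacting atoms on the right? N4 has three neighbours: C3, N2 and a ring carbon bearing hydrogen, while N2 has two, N7 and N4.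

The energies are electronic, in the gas phase; by reaction energy is meant the difference between the reactant and the product, each at its lowest located minimum; both levels are run on one set of geometries, from B3LYP-D3(BJ)/def2-SVP. The reaction energy of this step is 2.9 kcal/mol at B3LYP/def2-SVP, 2.1 kcal/mol at B3LYP-D3(BJ)/def2-SVP; the shift is -0.8 kcal/mol. In this class, with 401 steps counted, the median shift is -0.8 kcal/mol, with eight of ten between -1.2 kcal/mol and -0.3 kcal/mol; this step, one of those counted, lies inside that span. As to a further step of the class, the estimate of the reaction energy at B3LYP-D3(BJ)/def2-SVP is the value at B3LYP/def2-SVP less 0.8 kcal/mol; 0.5 kcal/mol is the margin, that span's farthest reach from its median; that margin is on the change of level alone. Worked on this step, 2.9 kcal/mol less 0.8 kcal/mol makes 2.1 kcal/mol: the value at B3LYP-D3(BJ)/def2-SVP, to the tenth. On the same geometries the more reliable ωB97M-V/def2-TZVP gives this step a reaction energy of -3.6 kcal/mol. In electronic energy the step is therefore downhill, not uphill.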